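A forecaster working from the drawn structures alone could see the atoms, the bonds that change, the level and the medium, and could see no number of the calculation: no energy, no length and no bond order. The step in question is `C/[CH:8]=[N:9]\[C@H:5](O)[N:1](C)O>>C[C@@H:8](/[N:9]=[CH:5]/O)[N:1](C)O`. On the left, C5 carries a hydroxy group, N9 and N1, and N1 carries a methyl group and a hydroxy group. N9 is double-bonded to C8, which bears a methyl group. On the right, N1 is bonded to C8, and the double bond runs from N9 to C5, which keeps its hydroxy group. So N1-C8 forms and C5-N1 breaks, while C8-N9 drops to a single bond and C5-N9 rises to a double bond. The reacting atoms N1, C5, N9 and C8 form a ring of four atoms at the transition state.

The forecaster reasoned that a shift through a ring of four atoms would be costly. The forecaster thought that the migrating nitrogen would have to span two carbons held apart by the imine framework. Several features should soften that cost. The hydroxy group on C5 and the neighbouring N9 should spread the positive charge expected on C5 as C5-N1 lengthens. The oxygen on N1 should make that nitrogen both a reasonable leaving group and a reasonable nucleophile. C8 should welcome the incoming nitrogen as part of a polarized imine. The forecaster judged the product somewhat more stable than the reactant, so it expected a transition state near the middle of the path. The forecaster concluded that its barrier could be estimated from the balance of ring cost and charge stabilization. It expected the two partial bonds to N1 to be stretched to nearly equal lengths, which would give a central transition state.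

Energies come next. Unless something else is named, an energy here is an electronic energy at ωB97M-V/def2-TZVP on geometries from B3LYP-D3(BJ)/def2-SVP in the gas phase, and a barrier is counted from the minimum at the reactant end of the path. With the saddle point and the minima on both sides kept as optimised at B3LYP-D3(BJ)/def2-SVP, the barrier in electronic energy above the minimum at the reactant end of the path in the gas phase comes to 48.9 kcal/mol at B3LYP-D3(BJ)/def2-SVP, 50.0 kcal/mol at M06-2X/def2-TZVP and 48.8 kcal/mol at ωB97M-V/def2-TZVP. The blind forecast of 38.0 kcal/mol for the barrier in electronic energy above the minimum at the reactant end of the path at ωB97M-V/def2-TZVP//B3LYP-D3(BJ)/def2-SVP in the gas phase came out 10.8 kcal/mol too low. For the step as a whole, the calculation gives a -5.4 kcal/mol reaction energy in electronic energy between the minima at the two ends of the path at ωB97M-V/def2-TZVP//B3LYP-D3(BJ)/def2-SVP in the gas phase.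

The saddle point itself has a single imaginary frequency of 430i cm-1. Its geometry is best approached from the two ends of the path. The product end has N1-C8 at 1.48 Å at the product end of the path. The optimised saddle point has N1-C8 at 1.82 Å at the transition state. The forecast of 2.05 Å for N1-C8 came out 0.23 Å too long. On the other side of the migrating nitrogen, the starting structure has C5-N1 at 1.46 Å at the reactant end of the path. The saddle point then shows C5-N1 at 1.63 Å at the transition state. The forecast of 2.05 Å for C5-N1 came out 0.42 Å too long. N1-C8 at the transition state, 1.82 Å, is longer than C5-N1, 1.63 Å.

Lengths alone leave open how far each bond has come. For that question, the charges are IAO charges and the bond orders are of Wiberg's kind, in the IAO basis, at B3LYP-D3(BJ)/def2-SVP. The two bonds to the migrating nitrogen appear as N1-C8 with a bond order of 0.57 at the transition state and C5-N1 with a bond order of 0.74. The link through N9 appears as C8-N9 with a bond order of 1.28 and C5-N9 with a bond order of 1.14. On the atoms of the shifting link, the calculation has N1 with a charge of -0.09 e at the reactant end of the path, then N1 with a charge of 0.03 e at the transition state. The receiving carbon appears as C8 with a charge of 0.07 e at the reactant end of the path, then C8 with a charge of 0.17 e at the transition state. The other carbon appears as C5 with a charge of 0.26 e at the reactant end of the path, then C5 with a charge of 0.30 e at the transition state.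

The motion across the saddle point adds a further view: of the stretching of the two forming and breaking bonds in the imaginary mode, N1-C8 makes up 95%, and of the stretching of the two forming and breaking bonds in the imaginary mode, C5-N1 makes up 5%. The path runs in one stage. Along the path N1-C8 changes before C5-N1. At the transition state, N1-C8 is further along than C5-N1. In terms of bond order, N1-C8 has made 59% of its change in bond order at the transition state, and C5-N1 has made 24% of its change in bond order. The two forming and breaking bonds have made 41% of their change in bond order on average. As for the position of the saddle point on the path, the blind forecast that the transition state would be central holds: the transition state is central.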